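`CC(=O)O[C@H]1C(C)(C)[C@H:9]2[C:6](=O)[O:2][C@@H:7]1[CH:1]=[CH:8]2`

Let us start at the board with what sits around the reacting atoms. C9 carries the carbonyl carbon C6, and its neighbour in the ring bears two methyl groups. C7 carries the ring oxygen O2, and its neighbour in the ring bears the acetoxy group. C6 and O2 are bonded to each other, so they make up a lactone bridge between C9 and C7. Another short link between those two carbons runs through C8 and C1, which share a double bond.

We write the step down as drawn: `CC(=O)O[C@H]1C(C)(C)[C@H:9]2[C:6](=O)[O:2][C@@H:7]1[CH:1]=[CH:8]2>>O=[C:6]=[O:2].CC(=O)O[C@H]1C(C)(C)[CH:9]=[CH:8][CH:1]=[CH:7]1`. As drawn, from left to right, this step is a retro-Diels-Alder loss of carbon dioxide from the bicyclic adduct of a 2-pyrone and an alkene. The diene on the right has a six-membered carbon ring, and it keeps the acetoxy group and the two methyl groups. Two bonds break, C9-C6 and C7-O2. In the same step C8-C1 drops to a single bond, while C9-C8 and C1-C7 rise to double bonds, and O2-C6 rises to a double bond in the carbon dioxide.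

Now, what would a forecaster expect from these structures alone? The forecaster reasoned that this would be a six-electron pericyclic process. It expected a single transition state with no intermediate. The forecaster reasoned that C7-O2 was the weaker and more polar bond. It expected C7-O2 to change earlier. The forecaster reasoned that C9-C6 was the stronger bond and should lag. The trade of two bonds for carbon dioxide and a conjugated diene should leave the transition state roughly midway between the two ends. The forecaster judged the height of the barrier from like extrusions from bicyclic lactones. It reasoned that the acetoxy and methyl groups would only slightly perturb that barrier.

Let us walk the path. Unless something else is named, an energy here is an electronic energy at B3LYP-D3(BJ)/def2-SVP in the gas phase, and a barrier is counted from the minimum at the reactant end of the path. The bond orders are of Wiberg's kind, in the IAO basis. We keep our eyes on C9-C6 and C7-O2. 2% into the stretch of the path in which the bonds change, the electronic energy at B3LYP-D3(BJ)/def2-SVP in the gas phase stands at 7.8 kcal/mol above the minimum at the reactant end of the path; C9-C6 is 1.53 Å long (bond order 0.92), C7-O2 is 1.62 Å long (0.82).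

Where does the transition state lie? The transition state comes at 52% of the stretch of the path in which the bonds change. We look again at C9-C6 and C7-O2 there. 52% into the stretch of the path in which the bonds change, the electronic energy at B3LYP-D3(BJ)/def2-SVP in the gas phase stands at 32.9 kcal/mol above the minimum at the reactant end of the path; C9-C6 is 1.79 Å long (bond order 0.58), C7-O2 is 2.19 Å long (0.27).

Do the two bonds change together or one after the other? The blind forecast that C7-O2 would change before C9-C6 along the path holds: along the path C9-C6 lags behind C7-O2. C7-O2 reaches half of its change at 38% of the stretch of the path in which the bonds change, and C9-C6 reaches half of its change at 59% of that stretch. As for the place of the saddle point on the way, the blind forecast that the transition state would be central holds: the two breaking bonds have made 55% of their change in bond order at the transition state, on average: by that measure (under 40% early, over 60% late) it is central; where it lies on the way, in per cent of the stretch, is another measure. The blind forecast that the path would run in one stage holds: the path has a single stage.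

How high is the climb? The calculation gives a barrier in electronic energy above the minimum at the reactant end of the path at ωB97M-V/def2-TZVP//B3LYP-D3(BJ)/def2-SVP in the gas phase that comes to 39.8 kcal/mol. Beside it stands a barrier in electronic energy above the minimum at the reactant end of the path at B3LYP-D3(BJ)/def2-SVP in the gas phase that comes to 32.9 kcal/mol. The blind forecast of 32.0 kcal/mol for the barrier in electronic energy above the minimum at the reactant end of the path at B3LYP-D3(BJ)/def2-SVP in the gas phase came out 0.9 kcal/mol too low, which counts as a hit.

Finally, at 52% of the stretch of the path in which the bonds change the path is not yet at its end: the energy there lies 44.0 kcal/mol above the minimum at the product end of the path. The step has a reaction energy in electronic energy between the minima at the two ends of the path at B3LYP-D3(BJ)/def2-SVP in the gas phase that comes to -11.1 kcal/mol.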